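Read from the left, the starting molecule carries a formate ester on one side of a methylene carbon and an aldehyde on the other: `O=[CH:5][O:9]C[CH:1]=[O:7]>>O=[CH:5][O:7][C@H:1]1C[O:9]1`. In this step two carbon-oxygen bonds form, a carbon-oxygen bond breaks and a carbon-oxygen double bond becomes a single bond; the steps of its class, steps that start from one molecule, taken from two public data sets and computed anew, all share this pattern of bonds between the same elements. Membership goes by the changing bonds and by which of them share an atom, not by what else the molecule bears; the largest member has 10 non-hydrogen atoms.

The starting molecule is the formate ester of glycolaldehyde, with no formal charge on any atom. C5 is the formyl carbon: it bears one hydrogen and a doubly bonded oxygen, and its single bond runs to O9. O9 is the ester oxygen, and its other bond runs to the methylene carbon. That methylene carbon is joined to C1, the aldehyde carbon, which bears one hydrogen and the doubly bonded O7. C1 and O9 have one atom between them, so a bond from one to the other closes a small ring.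

In this step C1-O9 forms and O9-C5 breaks. O7-C5 forms, and O7-C1 drops to a single bond. The formyl group has changed oxygens, from O9 to O7. At the saddle point C1, O7, C5 and O9 form a ring of four atoms. The product `O=[CH:5][O:7][C@H:1]1C[O:9]1` is an isomer of the starting molecule and an epoxide: its new three-membered ring holds C1, O9 and the methylene carbon, and C1, a stereocentre as drawn, now bears O7 with the formyl group on it.

B3LYP-D3(BJ)/def2-SVP, gas phase, for energies, geometries and harmonic frequencies alike; in this class one molecule passes through the saddle point, and both barriers count from the minimum at the reactant end of the path. Vibrations keep half a quantum each even at absolute zero: the zero-point energy; its change on the way to the saddle point goes into the barrier. This step's barrier: 63.4 kcal/mol in electronic energy, 62.3 kcal/mol with zero-point energy; the correction is -1.1 kcal/mol. 65 steps counted for the class: a median correction of -1.8 kcal/mol, four in five between -3.2 kcal/mol and -1.1 kcal/mol; this step's correction lies at the upper end of that range. On a further step of the class take 1.8 kcal/mol off the electronic barrier and keep a margin of 1.4 kcal/mol: that held in at least four of five counted steps. Here: 61.6 kcal/mol with the median correction, 62.3 kcal/mol by the calculation: 0.7 kcal/mol apart, inside the margin.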